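Look at `C1COC([C:1]2(C3OCCO3)[N:8]=[N:7][CH2:2][S:6]2)O1>>C1COC([C-:1](C2OCCO2)[S+:6]=[CH2:2])O1.[N:8]#[N:7]` and name the bonds that have to go: C2-N7 and N8-C1 break, and the drawing asks you to make no new bond between atoms that were apart. As drawn, from left to right, this step is a loss of dinitrogen from a 2,5-dihydro-1,3,4-thiadiazole to a reactive thiocarbonyl ylide, which goes on to a thiirane in the Barton-Kellogg olefination.

What is the reactant? Take the ring of `C1COC([C:1]2(C3OCCO3)[N:8]=[N:7][CH2:2][S:6]2)O1`: it has five atoms, C1, N8, N7, C2 and S6 in that order, with N7 and N8 joined by a double bond. What sits on C1? Its ring neighbours are N8 and S6, and its other two substituents are dioxolane rings, each attached through the carbon between its two oxygens. And C2? It is a methylene carbon with two hydrogens, lying between N7 and S6. S6 is a neutral ring sulfur with C1 and C2 as its neighbours.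

What do you get once both bonds are gone? You get two molecules, and the five-membered ring is gone. One is `[N:8]#[N:7]`, in which N7 and N8 are held by a triple bond. The other is the open-chain `[CH2:2]=[S+:6][C-:1](C1OCCO1)C1OCCO1`: C2-S6 rises to a double bond, S6 bears a formal positive charge, and C1 bears a formal negative charge.

Geometries from B3LYP-D3(BJ)/def2-SVP; on them electronic energies in the gas phase, barriers from the reactant at its lowest located minimum. From B3LYP-D3(BJ)/def2-SVP to ωB97M-V/def2-TZVP this step's barrier goes from 31.5 kcal/mol to 34.6 kcal/mol: by +3.1 kcal/mol. The median move among 36 steps of its class computed alike is +4.7 kcal/mol; the middle eight tenths reach from +2.7 kcal/mol to +5.6 kcal/mol: this step lies inside that span. For a next step of this class computed alike: add the class's median to the barrier at B3LYP-D3(BJ)/def2-SVP and allow for 2.0 kcal/mol: in eight of ten or more of these steps the sum lay that near the barrier at ωB97M-V/def2-TZVP. This step's own barriers, 31.5 kcal/mol at B3LYP-D3(BJ)/def2-SVP and 34.6 kcal/mol at ωB97M-V/def2-TZVP, differ by 3.1 kcal/mol; the median puts the sum at 36.2 kcal/mol, a distance of 1.6 kcal/mol: within the allowance. This step is one of the 36 steps counted.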